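Every bond survives this step, and the end of the step carries the same drawing as the start. The pair consists of `[cH:3]1ccn[c:9]([c:7]1-[c:10]1[c:5]2[n:2]cncc2c(NC[C@H]2Oc3c(cc(F)cc3)C2)n[cH:4]1)[CH3:1]`, molecule A, and `[cH:19]1[c:13](-[c:16]2[n:11]([CH3:12])nc([cH:20]2)C)[c:15]2n(cc([n:17]2)C#N)c(n1)NC[C@H]1Oc2c(C1)cc(F)cc2`, molecule B. In each the step is a turn around the bond between two aromatic rings, through the flat form. Both molecules carry the same side chain: a fluorine-bearing dihydrobenzofuran whose stereocentre holds a methylene group, and this methylene is attached through an amino nitrogen to a carbon beside a ring nitrogen of a fused ring system. Both axis bonds join carbon to carbon. Behind structures and energies stands OrbMol v2, which is a neural network potential. The differences lie in the ring types at the axis. In molecule A, C7-C10 joins a six-membered pyridine ring to the pyridine half of a fused system, and the other half is a six-membered pyrimidine ring holding N2 on C5. In molecule B, C13-C16 joins a five-membered pyrazole ring to the six-membered pyrimidine half of a fused system, and the other half is a five-membered imidazole ring with N17 on C15 and a cyano group on the carbon beside N17. Next to the axis of molecule A, C9 bears a methyl group, C3 bears a hydrogen, C5 belongs to a fused ring and C4 bears a hydrogen. Of the four atoms beside the axis of molecule B, N11 bears a methyl group, C20 bears a hydrogen, C15 belongs to a fused ring and C19 bears a hydrogen. Turning one ring through the plane of the other pairs these atoms off. In the flat form of molecule A C9 lines up with C4, and C3 with C5. Going through the plane brings C15 of molecule B past C20 and C19 past N11. The measure is gas-phase electronic energy, from the first minimum. The first turn crosses a barrier of 11.8 kcal/mol for molecule A. Each barrier comes from one starting conformer only. End minus start of molecule A is 0.8 kcal/mol, too little to call one the lower. The twist of one ring against the other of molecule A is about 60° in the starting form, 1° at the top of the barrier and about 60° in the final form. At the top of the barrier, where C9 of molecule A meets C4, H1···H4 is down to 1.90 Å. Where C3 of molecule A passes C5, the nearest approach is H3···N2 at 2.01 Å. The potential imitates ωB97M-V/def2-TZVPD. The second turn passes through a saddle point 2.2 kcal/mol above the start for molecule B. End minus start of molecule B comes to 0.6 kcal/mol, and the two count as level. The twist of one ring against the other of molecule B reads 1° at the top of the barrier, against about 45° in the starting form and about 35° in the final form. At the top of the barrier, where C15 of molecule B meets C20, N17···H20 is down to 2.33 Å. At the top of the barrier, where C19 of molecule B meets N11, H19···H12 is down to 2.11 Å. Each molecule has one located transition state here, and more may exist. C13-C16 of molecule B moves from 1.46 Å through 1.47 Å at the top of the barrier to 1.46 Å. From molecule B to molecule A the barrier goes up by 9.6 kcal/mol. Molecule A holds a pyridine ring at the axis where molecule B holds a pyrazole ring. These molecules differ in more than the groups next to the axis.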